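`COC(=O)C[C:9]1=[C:7](C)[N:8](C)[C:1](=[O:3])[C:4]1=O`

You start with two bonds, N8-C1 and C1-C4, and with this reaction: `COC(=O)C[C:9]1=[C:7](C)[N:8](C)[C:1](=[O:3])[C:4]1=O>>COC(=O)C[C:9](/[C:7](C)=[N:8]/C)=[C:4]=O.[C-:1]#[O+:3]`. As drawn, from left to right, this step is a loss of carbon monoxide from a pyrrole-2,3-dione to an imidoylketene. What are you looking at on the left? A five-membered ring of N8, C1, C4, C9 and C7. C1 carries O3 as a carbonyl oxygen, C4 carries a carbonyl oxygen of its own, and C7 and C9 share a ring double bond. N8 bears a methyl group, C7 bears a methyl group, and C9 bears a methylene group carrying a methyl ester. What has to be broken? N8-C1 breaks and C1-C4 breaks, which takes C1 out of the ring with O3 on it. What has to be made? No two atoms that start apart end up joined. C1-O3 rises to a triple bond in the carbon monoxide on the right. N8-C7 rises to a double bond, and C9-C7 drops to a single bond. C4-C9 rises to a double bond, and C4 ends with two double bonds, one to C9 and one to its oxygen. The zero of every barrier is the reactant at its lowest located minimum; nothing was optimised in a solvent model: the gas-phase geometries are kept, and the energy in such a model is computed on them as they are; all barriers rest on electronic energies from B3LYP-D3(BJ)/def2-SVP. This step has a barrier of 51.2 kcal/mol in the gas phase and one of 56.5 kcal/mol in a conductor-like polarizable continuum model of acetonitrile: a change of +5.3 kcal/mol. Among the steps counted for the class, 245 in all, the shifts centre on a median of +5.1 kcal/mol, with eight of ten inside +4.0 kcal/mol to +6.0 kcal/mol; this step belongs to those counted and lies within that span. If a further step of this class is in question, the estimate of the barrier in the conductor-like model of acetonitrile is the value in the gas phase plus 5.1 kcal/mol; the margin on that is 1.1 kcal/mol, the span's greatest distance from the median; the margin is on the shift alone, not on how true the continuum model is. This step's barrier by the rule is 51.2 kcal/mol plus 5.1 kcal/mol, which is 56.3 kcal/mol; the calculation in the conductor-like model of acetonitrile gives 56.5 kcal/mol; the gap, 0.2 kcal/mol, lies inside the margin; with nothing added the gap would be 5.3 kcal/mol.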